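`C[C:8]1=[C:4](Br)[C@H:9]2CC[C@@H:7]1[C:5]2=[O:2]`

Bromine sits on C4 and a methyl group on C8, the two carbons of the ring double bond, and the carbonyl carbon C5 is bonded to C9 and C7, each of which carries one hydrogen and a methylene group: `C[C:8]1=[C:4](Br)[C@H:9]2CC[C@@H:7]1[C:5]2=[O:2]>>C[C:8]1=[CH:7]CC[CH:9]=[C:4]1Br.[C-:5]#[O+:2]`. As drawn, from left to right, this step is a cheletropic loss of carbon monoxide from a cyclic ketone to a diene. The reactant is a bicyclic ketone with seven ring carbons: a six-membered ring spanned by a carbonyl bridge. C9 and C7 are the bridgeheads. They are joined to each other through the two methylene groups, through C4 and C8, and through C5 alone. The two bridgeheads differ as drawn: C9 stands next to C4, the carbon bearing bromine, and C7 stands next to C8, the carbon bearing the methyl group. Neither C4 nor C8 carries a hydrogen, and O2 is the one substituent on C5 beyond its two ring bonds.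

Two bonds break, C9-C5 and C7-C5, and these are the two bonds that hold the carbonyl carbon in the ring. C5 departs with O2 as carbon monoxide. C5-O2, a double bond in the ketone, is drawn as a triple bond in carbon monoxide, with a formal negative charge on C5 and a formal positive charge on O2. In the six-membered ring that remains, C9-C4 rises to a double bond, C8-C7 rises to a double bond, and C4-C8 drops to a single bond. The ring double bond of the reactant thus gives way to two double bonds joined through C4-C8. Bromine stays on C4 and the methyl group on C8, so both groups stand on the inner carbons of the diene, and C9 and C7, each with its hydrogen, become the outer ends. Six bonds change in this one step: two break, three gain bond order and one loses it. No hydrogen moves, and no bond forms between atoms that were apart in the reactant. The two methylene groups keep their bonds and link the ends of the diene within the ring.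

Counted from the minimum at the reactant end of the path, the energies are electronic, at B3LYP-D3(BJ)/def2-SVP in the gas phase; how far a bond has come is measured by the share made of its change in Wiberg bond order from end to end of the path. The barrier comes to 35.6 kcal/mol, the reaction energy to +8.7 kcal/mol. The saddle point in numbers: C9-C5 2.09 Å (bond order 0.40) and C7-C5 2.11 Å (bond order 0.39). At the saddle point the two breaking bonds have come 57% of their way on the mean; its class, 333 steps computed alike, has a median of 58%, with eight of ten from 56% to 60%: this step lies at the lower edge of that span, within a point of its end. Halved at the median of their reaction energies, +28.4 kcal/mol, these steps show a median of 57% at the saddle points of the less uphill half and of 58% in the other half: within a point of each other: in this class the two halves do not part; this step is of the less uphill half. Over 87 classes computed alike the classes' saddle points lie at a median of 27% in the most downhill third of the classes, by their median reaction energies (-107.9 kcal/mol to -31.5 kcal/mol), of 39% in the middle third and of 51% in the third at the uphill end (-9.5 kcal/mol to +39.7 kcal/mol); this step's class, at +28.4 kcal/mol, stands in the last third; for related steps textbooks know this direction, the more downhill the earlier the saddle point, as the Hammond postulate. On a next step of this step's class allow for 2 points to either side of the class's median: eight of ten or more of its steps lie within that.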